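Let us read the structures, and please keep your pencil on the labels. In `[CH:6]#[N+:1][CH2-:2]` you have three heavy atoms in a row. C6 at one end carries one hydrogen and is drawn with a triple bond to N1, which bears the formal positive charge. C2 at the other end carries two hydrogens and the formal negative charge, and it is joined to N1 by a single bond. In `CC(C)(C)C[C:5]#[CH:9]` you see a terminal alkyne: C9 carries one hydrogen, and C5 carries a methylene group, which in turn carries a tert-butyl group. So C5 has the chain on it, and C9 has its hydrogen.

Now put the two side by side, as the step is drawn: `[CH:6]#[N+:1][CH2-:2].CC(C)(C)C[C:5]#[CH:9]>>CC(C)(C)C[C:5]1=[CH:9][CH:6]=[N:1][CH2:2]1`. As drawn, from left to right, this step is a 1,3-dipolar cycloaddition of a nitrile ylide to an alkyne. Follow the labels across the arrow, and you will see that two bonds form, C6-C9 and C2-C5. You can also read off that C9-C5 and C6-N1, triple bonds on the left, are drawn as double bonds on the right. The product `CC(C)(C)CC1=CC=NC1` holds a five-membered ring, with the methylene group and its tert-butyl group as the one substituent on that ring.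

Now you need to know what the numbers mean. What follows is electronic energy at B3LYP-D3(BJ)/def2-SVP in the gas phase wherever nothing else is named, with each barrier counted from the complex of the two partners. Bond orders are Wiberg bond orders in the IAO basis.

Keep your eye on C6-C9 and C2-C5 as we walk along the path, beginning here: at 1% of the stretch of the path in which the bonds change the electronic energy at B3LYP-D3(BJ)/def2-SVP in the gas phase is 7.8 kcal/mol above the complex of the two partners, with C6-C9 at 2.70 Å (bond order 0.07), C2-C5 at 2.73 Å (0.06). Where does the transition state lie? The transition state comes at 26% of the stretch of the path in which the bonds change. How high does it stand? In the calculation the climb comes out as a barrier in electronic energy above the complex of the two partners at B3LYP-D3(BJ)/def2-SVP in the gas phase that comes to 12.0 kcal/mol. Right beside it stands a barrier in electronic energy above the complex of the two partners at ωB97M-V/def2-TZVP//B3LYP-D3(BJ)/def2-SVP in the gas phase that comes to 13.6 kcal/mol. How far have the forming bonds come by then? The two forming bonds have made 21% of their change in bond order at the transition state, on average: by that measure (under 40% early, over 60% late) it is early; where it lies on the way, in per cent of the stretch, is another measure. And does either of C2-C5 and C6-C9 stand further on there? C2-C5 and C6-C9 are about equally far along at the transition state.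

Now go on along the path and look at C6-C9 and C2-C5 again: at 49% of the stretch of the path in which the bonds change the electronic energy at B3LYP-D3(BJ)/def2-SVP in the gas phase is 2.0 kcal/mol above the complex of the two partners, with C6-C9 at 2.16 Å (bond order 0.55), C2-C5 at 2.21 Å (0.53). The point at 49% of that stretch is not the path's end: its energy stands 87.1 kcal/mol above the minimum at the product end of the path. For the whole step the calculation finds a reaction energy of -85.1 kcal/mol in electronic energy between the minima at the two ends of the path at B3LYP-D3(BJ)/def2-SVP in the gas phase.

Do C6-C9 and C2-C5 change together or one after the other? Along the path C2-C5 and C6-C9 change together. C6-C9 reaches half of its change at 50% of the stretch of the path in which the bonds change, and C2-C5 reaches half of its change at 48% of that stretch.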